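`CC[C:7]#[N+:8][CH2-:4].Cl[C:5]#[CH:2]>>CC[C:7]1=[N:8][CH2:4][CH:2]=[C:5]1Cl`

`CC(C)(C)[C:7]#[N+:8][CH2-:4].Cl[C:5]#[CH:2]>>CC(C)(C)[C:7]1=[N:8][CH2:4][CH:2]=[C:5]1Cl`

As drawn, from left to right, either reaction is a 1,3-dipolar cycloaddition of a nitrile ylide to an alkyne.

The two reactions differ at one place: the ethyl member carries an ethyl group on C7 of the nitrile ylide, and the tert-butyl member carries a tert-butyl group on that atom. The rest of the drawing is common to both. The ylide core runs C7, N8, C4: C7 is triply bonded to N8, which bears a formal positive charge, and N8 is singly bonded to C4, a methylene carbon with a formal negative charge. The partner in both members is chloroethyne, a triple bond between C5, which bears chlorine, and C2, which bears hydrogen. Two bonds form, C7-C5 and C4-C2, and as drawn none breaks. The varied group stands directly on C7, an atom that receives one of the new bonds. Each product is a five-membered ring containing one nitrogen. In that ring C7 is doubly bonded to N8, C5 and C2 are doubly bonded to each other, and C4 stands as a methylene carbon between N8 and C2.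

Both levels use one set of geometries, optimised at B3LYP-D3(BJ)/def2-SVP; the barriers are given in electronic energy, in the gas phase; both members' barriers are counted from the separated molecules; a gap is called only where it is larger than 1.0 kcal/mol.

The ethyl member comes to a barrier of 9.0 kcal/mol at B3LYP/def2-SVP, the tert-butyl member to one of 9.0 kcal/mol; to the tenth there is no gap: too close to call.

At B3LYP-D3(BJ)/def2-SVP the barrier is 3.9 kcal/mol for the ethyl member and 2.8 kcal/mol for the tert-butyl member: the two lie 1.1 kcal/mol apart, and the tert-butyl member has the lower barrier.

Between B3LYP/def2-SVP and B3LYP-D3(BJ)/def2-SVP the two barriers move by -5.1 kcal/mol (the ethyl member) and -6.2 kcal/mol (the tert-butyl member); taken as the tert-butyl member's barrier less the ethyl member's, the gap is 0.0 kcal/mol at B3LYP/def2-SVP and -1.1 kcal/mol at B3LYP-D3(BJ)/def2-SVP, a move of 1.1 kcal/mol.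

With 242 pairs of 245 reactions of this class counted, a single barrier moves by a median of 5.9 kcal/mol, the gap of a pair by a median of 0.7 kcal/mol, signs left aside; eight of ten gaps stay within 2.1 kcal/mol; the order that is called at B3LYP/def2-SVP, in 137 pairs, stands at B3LYP-D3(BJ)/def2-SVP in 104, is turned round in 15 and is too close to call in 18; this pair is among those counted.

Turning to a further pair of the class, the gap at B3LYP-D3(BJ)/def2-SVP is estimated as the gap at B3LYP/def2-SVP, plus or minus 2.1 kcal/mol in eight cases of ten; a single barrier is another matter: its median move, 5.9 kcal/mol, is at least twice the gap's, 0.7 kcal/mol; these numbers are on the change of level alone, not on how true either level is.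

This pair's gap moves by 1.1 kcal/mol, within the allowance of 2.1 kcal/mol; at B3LYP/def2-SVP the two are too close to call; at B3LYP-D3(BJ)/def2-SVP the tert-butyl member has the lower barrier.

How often such an estimate holds was counted on some computed cases of the class; for further cases it may hold less often.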